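I begin with what the forecaster could see: the structures, the bonds that change, the level and the medium. It could see no number of the calculation. I write the step down as drawn: `O=S(c1ccccc1)(=O)N(Cc1cn(-c2ccc(cc2)[N+](=O)[O-])nn1)[c:6]1[cH:3][cH:5]c(cc1)C(C)=O.[CH3:2]>>c1(ccccc1)S(N([C:6]1[C@@H:3]([CH3:2])[CH:5]=C(C(=O)C)C=C1)Cc1nnn(c1)-c1ccc(cc1)[N+]([O-])=O)(=O)=O`.

The step is an attack of a small carbon radical on a carbon of a six-membered aromatic ring.

Now I read the drawing. The ring has six carbons. C6 carries the sulfonamide nitrogen. C3 lies between C5 and C6 and carries a hydrogen. One new bond forms, C3-C2, between the ring and the methyl carbon. In the product as drawn, C5-C3 and C3-C6 are single bonds.

Next comes the forecast. The forecaster reasoned that a new sigma bond would make up for the lost aromatic ring, and it expected an early transition state. The forecaster pictured the unpaired electron spread over C6, C5 and the ring carbon para to C3. It thought the nitrogen on C6 should offer some stabilisation, but it expected the sulfonyl group to draw on that lone pair. The forecaster judged that the acetyl group would act mainly through a mild inductive effect. The forecaster concluded that this site would gain only slightly over plain benzene. It assumed that polar effects would be small for the methyl radical. The forecaster argued that the neighbouring nitrogen substituent might cost a little, while the sulfonyl and triazole arms might add some dispersion attraction. With an early transition state, the forming bond should remain long.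

I commit to that forecast and turn to the energies. For these, gas-phase electronic energy is meant, measured from the separated molecules. The neural network potential OrbMol v2 provided the structures and energies.

One question comes ahead of the rest: how high is the climb? The calculation yields a 7.8 kcal/mol barrier. The blind forecast of 7.5 kcal/mol for the barrier was 0.3 kcal/mol too low. The barrier rests on a single starting conformer.

What about the whole step? For that I have a reaction energy of -16.8 kcal/mol between the separated, relaxed molecules of the two sides.

Now I take the ring bonds around the attacked carbon. The two of them appear as C3-C6 at 1.39 Å at the path's start and C5-C3 at 1.38 Å in the path's first minimum. Then come C3-C6 at 1.42 Å at the transition state and C5-C3 at 1.41 Å at the transition state. Then come C3-C6 at 1.51 Å at the path's end and C5-C3 at 1.49 Å in the path's last minimum.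

One bond remains, the new one. The optimised structure shows C3-C2 measuring 1.54 Å at the product end of the path. The saddle point has C3-C2 at 2.18 Å at the saddle. The forecast of 2.28 Å for C3-C2 ended up 0.10 Å too long. The potential was built to copy ωB97M-V in def2-TZVPD. The energy of the separated reactants was raised by four tenths of a kcal/mol, to agree with DFT on steps of this kind.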